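Start with what sits around the reacting atoms, as drawn: `C[N+:4](C)([C@H:5](C(N)=O)[CH3:8])[O-:1]>>NC(=O)[CH:5]=[CH2:8].C[N:4](C)[OH:1]`. The step drawn here, read from left to right, is a Cope elimination. The reactant `[CH3:8][C@@H:5](C(N)=O)[N+:4](C)(C)[O-:1]` is neutral overall, with separated formal charges: N4 is positive, O1 is negative, and O1 is bonded to N4 and to nothing else. N4 carries two methyl groups, O1 and C5. C5 is a stereocentre as drawn, with four different things on it: N4, one hydrogen, the carbon of a primary amide group, and C8. C8 is a methyl group, and H8 is one of its three hydrogens. None of the atoms of the amide group carries a label, and neither do the two methyl groups on N4.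

Read along the connections and the reacting atoms lie on one path of bonds: O1 on N4, N4 on C5, C5 on C8, C8 on H8. O1 and H8 have no bond between them in the reactant. Two bonds break in this step: C5-N4 and H8-C8. One new bond forms, H8-O1. C8-C5 rises to a double bond.

One molecule gives two. `[CH2:8]=[CH:5]C(N)=O` is acrylamide: the new double bond joins C5, which bears its hydrogen and the amide group, to C8, now a methylene end, and C5 is no longer a stereocentre. `C[N:4](C)[OH:1]` is dimethylhydroxylamine: N4 is neutral, with its two methyl groups and O1, and O1 now bears the former H8. Neither product carries a formal charge.

Both barriers are electronic energies in the gas phase, counted from the reactant at its lowest located minimum, on geometries from B3LYP-D3(BJ)/def2-SVP. Between M06-2X/def2-TZVP and ωB97M-V/def2-TZVP this step's barrier moves by -0.3 kcal/mol: from 31.8 kcal/mol to 31.5 kcal/mol. Eight of ten of the 58 steps of its class computed alike show a move between -1.0 kcal/mol and 0.0 kcal/mol, with a median of -0.7 kcal/mol: this step lies inside that span. In eight of ten or more of these steps the class's median, added to the barrier at M06-2X/def2-TZVP, gave the barrier at ωB97M-V/def2-TZVP to within 0.7 kcal/mol: on a next step of the class computed alike allow for that much. On this step itself 31.8 kcal/mol with the median added gives 31.1 kcal/mol, 0.4 kcal/mol from the 31.5 kcal/mol at ωB97M-V/def2-TZVP: within that allowance; without the median added the miss is 0.3 kcal/mol; this step is one of the 58 steps counted.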